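The six-membered ring of `C[c:3]1[n:2][n:6][cH:11][n:10][n:4]1` carries a methyl group on C3 and a hydrogen on C11, and each of these two carbons has two ring nitrogens as neighbours: N2 and N4 at C3, N6 and N10 at C11. The alkene `CN(C)[CH:7]=[CH2:1]` has a dimethylamino group on C7 and a methylene end at C1. The step as drawn is `C[c:3]1[n:2][n:6][cH:11][n:10][n:4]1.CN(C)[CH:7]=[CH2:1]>>CN(C)[C@H:7]1[C@:3]2(C)[N:2]=[N:6][C@@H:11]([N:10]=[N:4]2)[CH2:1]1`. The step drawn here, read from left to right, is a Diels-Alder reaction of an azine with an alkene.

Two bonds form, C3-C7 and C11-C1, and the ring carbons C3 and C11 become bridgeheads. Three bridges of two atoms each join them in the product: N2 and N6, N4 and N10, C7 and C1. C7-C1 drops to a single bond, and N2-N6 and N4-N10 rise to double bonds. The saddle point and the minima on both sides were optimised at B3LYP-D3(BJ)/def2-SVP, and every other level discussed here is a single point on those structures.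

Two questions are open. How high is the saddle point, and how far does that number differ from level to level on fixed structures? Barriers are counted from the separated molecules; unless something else is named they are given in electronic energy, in the gas phase, at B3LYP-D3(BJ)/def2-SVP. The calculation arrives at a barrier of 3.6 kcal/mol in electronic energy above the separated molecules at B3LYP-D3(BJ)/def2-SVP in the gas phase. For the step as a whole, it gives a reaction energy in electronic energy between the separate, relaxed molecules of the two sides at B3LYP-D3(BJ)/def2-SVP in the gas phase that comes to -15.6 kcal/mol.

The single points begin with a barrier of 13.1 kcal/mol in electronic energy above the separated molecules at B3LYP/6-31G(d)//B3LYP-D3(BJ)/def2-SVP in the gas phase. The two sides of the reaction are then separated by a reaction energy in electronic energy between the separate, relaxed molecules of the two sides at B3LYP/6-31G(d)//B3LYP-D3(BJ)/def2-SVP in the gas phase that comes to -7.7 kcal/mol. As for the shift, set against B3LYP-D3(BJ)/def2-SVP, B3LYP/6-31G(d)//B3LYP-D3(BJ)/def2-SVP raises the barrier, counted from the separated molecules, by 9.4 kcal/mol, both in electronic energy in the gas phase.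

What does M06-2X/6-31G(d) make of the same structures? It returns a barrier of 5.3 kcal/mol in electronic energy above the separated molecules at M06-2X/6-31G(d)//B3LYP-D3(BJ)/def2-SVP in the gas phase. The two sides stand at a reaction energy in electronic energy between the separate, relaxed molecules of the two sides at M06-2X/6-31G(d)//B3LYP-D3(BJ)/def2-SVP in the gas phase that comes to -23.2 kcal/mol. Here the shift is plain: set against B3LYP-D3(BJ)/def2-SVP, M06-2X/6-31G(d)//B3LYP-D3(BJ)/def2-SVP raises the barrier, counted from the separated molecules, by 1.7 kcal/mol, both in electronic energy in the gas phase.

And M06-2X/6-311+G(d,p), with the basis set changed and the structures kept? The saddle point now comes out with a barrier of 6.9 kcal/mol in electronic energy above the separated molecules at M06-2X/6-311+G(d,p)//B3LYP-D3(BJ)/def2-SVP in the gas phase. For the two sides there is a reaction energy in electronic energy between the separate, relaxed molecules of the two sides at M06-2X/6-311+G(d,p)//B3LYP-D3(BJ)/def2-SVP in the gas phase that comes to -19.7 kcal/mol. In this case, set against B3LYP-D3(BJ)/def2-SVP, M06-2X/6-311+G(d,p)//B3LYP-D3(BJ)/def2-SVP raises the barrier, counted from the separated molecules, by 3.3 kcal/mol, both in electronic energy in the gas phase.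

The remaining level is ωB97M-V/def2-TZVP. On the saddle point it yields a barrier of 10.9 kcal/mol in electronic energy above the separated molecules at ωB97M-V/def2-TZVP//B3LYP-D3(BJ)/def2-SVP in the gas phase. The overall step carries a reaction energy in electronic energy between the separate, relaxed molecules of the two sides at ωB97M-V/def2-TZVP//B3LYP-D3(BJ)/def2-SVP in the gas phase that comes to -19.1 kcal/mol. Finally, set against B3LYP-D3(BJ)/def2-SVP, ωB97M-V/def2-TZVP//B3LYP-D3(BJ)/def2-SVP raises the barrier, counted from the separated molecules, by 7.3 kcal/mol, both in electronic energy in the gas phase.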